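Notes to self, reading `CCOC(=O)[C@@H]1[C@@H](C)[C@@H:1]2[CH:5]=[CH:7][C@H:9]1[C:3](=O)[O:8]2>>O=[C:3]=[O:8].CCOC(=O)[C@@H]1[C@@H](C)[CH:1]=[CH:5][CH:7]=[CH:9]1`: C9 has as ring neighbour the carbon that bears the ethyl ester, attached through the ester's carbonyl carbon, and C1 has as ring neighbour the carbon that bears the methyl group. Those two substituted carbons are bonded to each other, and each carries one hydrogen. Neither group stands on a labelled atom itself. The starting molecule is a lactone with an all-carbon ring of six atoms, and the lactone unit joins two carbons of that ring. On one end, C1 carries O8 and one hydrogen. On the other end, C9 carries the carbonyl carbon C3 and one hydrogen. C3 holds its carbonyl oxygen and is single-bonded to O8. Along the remaining stretch of the ring, C5 and C7 each bear one hydrogen and share the ring's one double bond. Now the changes. C9-C3 breaks and C1-O8 breaks, and the lactone unit leaves as carbon dioxide, in which O8-C3 rises to a double bond. In the ring, C7-C5 drops to a single bond, C9-C7 rises to a double bond and C5-C1 rises to a double bond. What stays behind is a ring holding a conjugated diene, with one hydrogen as the sole substituent on each of C1 and C9.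

We have computed 30 reactions of this reaction's class ourselves and counted them into a card (the numbers of one class's reactions, counted together); as drawn, each of them is a retro-Diels-Alder loss of carbon dioxide from the bicyclic adduct of a 2-pyrone and an alkene; all of them start from the adduct of 2-pyrone, methyl 2-pyrone-3-carboxylate or methyl 2-pyrone-5-carboxylate, and an alkene that bears two or three groups on its double bond. At ωB97M-V/def2-TZVP//B3LYP-D3(BJ)/def2-SVP in the gas phase, all energies are electronic; a barrier counts from the minimum at the reactant end of the path. Eight of ten barriers of the card lie between 37.2 kcal/mol and 40.1 kcal/mol; the median is 38.5 kcal/mol. As an estimate for a member left out, the median of the others has a mean absolute error of 1.2 kcal/mol; for 93% of the members it lies within two kcal/mol. Left out in its turn, this reaction is given 38.4 kcal/mol. This reaction's calculated barrier is 38.5 kcal/mol. Against the card's middle eight tenths this barrier lies inside the span. The estimate stands 0.1 kcal/mol too low, which is smaller than the 1.2 kcal/mol that the card errs by on the mean. At the saddle point, C9-C3 spans 1.77 Å to 1.85 Å over the card's middle eight tenths, is estimated at 1.81 Å and calculated at 1.78 Å; C1-O8 spans 2.11 Å to 2.23 Å over the card's middle eight tenths, is estimated at 2.17 Å and calculated at 2.23 Å.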